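`C/[N+:9]([CH2-:5])=[CH:6]\C.CS[C:3]#[C:1]C`

Which groups sit on the reacting atoms? One partner is the same in all four members: `C/[N+:9]([CH2-:5])=[CH:6]\C`. Its end atom C5 is a methylene with a formal negative charge, bonded to N9. N9 carries a formal positive charge and a methyl group, and it is double-bonded to C6, which holds one hydrogen and a methyl group. The other partner has a carbon-carbon triple bond between C1 and C3, and C1 bears a methyl group in every member. The group on C3 is what varies, as in `CS[C:3]#[C:1]C`, where it is methylthio.

What must happen to these atoms? For the methylthio member the change is drawn as `C/[N+:9]([CH2-:5])=[CH:6]\C.CS[C:3]#[C:1]C>>CS[C:3]1=[C:1](C)[C@@H:6](C)[N:9](C)[CH2:5]1`. Two bonds form, C6-C1 and C5-C3, and the atoms C1, C3, C5, N9 and C6 close a ring of five atoms. C6-N9 drops to a single bond, and C1 and C3 are joined by a double bond in the product `CSC1=C(C)[C@@H](C)N(C)C1`. The other three members are drawn the same way, with the same labels on the reacting atoms.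

What differs from member to member? The alkynes are `C[C:1]#[C:3]SC`, `C[C:1]#[C:3]CC`, `C[C:1]#[C:3]OC` and `C[C:1]#[C:3]CO`, with methylthio, ethyl, methoxy and hydroxymethyl on C3. They fall into two pairs by the atom bonded to C3. In the methylthio and methoxy members that atom is sulfur or oxygen. In the ethyl and hydroxymethyl members it is a methylene carbon, and the hydroxymethyl group carries its oxygen on that carbon.

What should that difference do to the barrier? The forecaster reasoned that the barrier should fall as the alkyne became a better electron acceptor. It reasoned that oxygen would donate strongly into the triple bond and leave C3 as a carbon that a nucleophile would avoid (a mistake, since that donation makes C1 the electron-rich carbon and leaves C3 the more electrophilic one), and that C5 would still have to bond there. Methoxy was therefore expected to give the highest barrier. The forecaster thought that sulfur would donate far more weakly and that the low antibonding orbital of the carbon-sulfur bond would help the new bond at C3. Methylthio should then give the lowest barrier. The forecaster judged that ethyl and hydroxymethyl would perturb the triple bond only mildly. It argued that hydroxymethyl should sit a little below ethyl, since its carbon-oxygen bond would withdraw weakly and its hydroxyl could lean toward the other partner. The expected rising order would be methylthio, hydroxymethyl, ethyl, methoxy.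

How high are the barriers in the calculation? The level is ωB97M-V/def2-TZVP//B3LYP-D3(BJ)/def2-SVP in the gas phase, the energies are given in electronic energy and a barrier is counted from the separated molecules, unless something else is named. The blind forecast that the barriers would rise in the order the methylthio member, the hydroxymethyl member, the ethyl member and the methoxy member does not hold: in rising order of the barrier in electronic energy above the separated molecules at ωB97M-V/def2-TZVP//B3LYP-D3(BJ)/def2-SVP in the gas phase: the methylthio member, -3.2 kcal/mol; the hydroxymethyl member, -1.8 kcal/mol; the methoxy member, -0.4 kcal/mol; the ethyl member, 1.2 kcal/mol. The calculation finds a range of 4.4 kcal/mol between the lowest and the highest value of the barrier in electronic energy above the separated molecules at ωB97M-V/def2-TZVP//B3LYP-D3(BJ)/def2-SVP in the gas phase in the series.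

Which other quantity can be set beside these barriers? Take the reaction energy. In rising order of the reaction energy in electronic energy between the separate, relaxed molecules of the two sides at ωB97M-V/def2-TZVP//B3LYP-D3(BJ)/def2-SVP in the gas phase: the methoxy member, -98.9 kcal/mol; the methylthio member, -91.9 kcal/mol, and the hydroxymethyl member, -91.6 kcal/mol, about the same; the ethyl member, -89.6 kcal/mol. Does the reaction energy go along with the barrier here? Among the four members, in three of the five pairs that differ in both, the lower barrier in electronic energy above the separated molecules at ωB97M-V/def2-TZVP//B3LYP-D3(BJ)/def2-SVP in the gas phase goes with the lower reaction energy between the separate, relaxed molecules of the two sides, in the other two with the higher: the two do not go one way together; in one further pair the barrier differs though the reaction energy does not.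

What do the two forming bonds look like at the transition state? Bond orders are Wiberg bond orders in the IAO basis, at B3LYP-D3(BJ)/def2-SVP. The transition state is early in all four members. At the carbon that carries the methyl group of the alkyne, in rising order of the length of C6-C1 at the transition state: the ethyl member, 2.58 Å, and the methylthio member, 2.58 Å, and the hydroxymethyl member, 2.59 Å, about the same; the methoxy member, 2.80 Å. On the carbon with the varied group, in rising order of the length of C5-C3 at the transition state: the ethyl member, 2.50 Å, and the methoxy member, 2.50 Å, and the hydroxymethyl member, 2.53 Å, about the same; the methylthio member, 2.59 Å.

How far has each bond come in bond order, member by member? C6-C1 stands at 15% of its change in bond order at the transition state of the methylthio member, and C5-C3 stands at 13% of its change in bond order. Here C6-C1 and C5-C3 are about equally far along at the transition state of the methylthio member. Next, C6-C1 stands at 17% of its change in bond order at the transition state of the ethyl member, and C5-C3 stands at 19% of its change in bond order. In the same structure, by this count, at the transition state of the ethyl member, C5-C3 and C6-C1 are about equally far along. Then C6-C1 stands at 11% of its change in bond order at the transition state of the methoxy member, and C5-C3 stands at 15% of its change in bond order. The distances in that structure stand as follows: C5-C3 at the transition state of the methoxy member, 2.50 Å, is shorter than C6-C1, 2.80 Å. The remaining pair of figures is this: C6-C1 stands at 16% of its change in bond order at the transition state of the hydroxymethyl member, and C5-C3 stands at 16% of its change in bond order. At the transition state of the hydroxymethyl member, C5-C3 and C6-C1 are about equally far along.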